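`C[C@H](C(F)F)[c:1]1[n:6][s:8][c:2](=O)[o:7]1>>C[C@H](C(F)F)[C:1]#[N+:6][S-:8].O=[C:2]=[O:7]`

`COC(OC)[C@H](C)[c:1]1[n:6][s:8][c:2](=O)[o:7]1>>COC(OC)[C@H](C)[C:1]#[N+:6][S-:8].O=[C:2]=[O:7]`

Each of the two reactions drawn here, read from left to right, is a loss of carbon dioxide from a 1,3,4-oxathiazol-2-one to a nitrile sulfide.

The difluoromethyl member and the dimethoxymethyl member differ in one group: a difluoromethyl group in the former, a dimethoxymethyl group in the latter. Each reactant holds a five-membered ring of two carbons, one nitrogen, one oxygen and one sulfur. Around the ring, C1 is bonded to N6 and O7, N6 to S8, S8 to C2, and C2 to O7; C2 also carries a carbonyl oxygen outside the ring. C1 bears a side chain through a stereogenic carbon, which also carries a methyl group and the changed group. The changed group thus stands neither on a reacting atom nor next to one: the stereogenic carbon lies between it and C1. Two bonds break in both reactions, C1-O7 and S8-C2, and no bond forms. C1-N6 rises to a triple bond as drawn, and C2-O7 rises to a double bond. The products are carbon dioxide, built from C2, O7 and the carbonyl oxygen, and a nitrile sulfide, in which N6 carries a positive formal charge, S8 a negative one, and C1 keeps the side chain.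

The two barriers have the same kind of zero: the reactant at its lowest located minimum; at 1.0 kcal/mol or less a gap counts as too close to call; no structure is optimised anew in the solvent model: the geometries are the gas-phase ones; the numbers compared are electronic energies at B3LYP-D3(BJ)/def2-SVP. In the gas phase the barrier is 33.1 kcal/mol for the difluoromethyl member and 31.0 kcal/mol for the dimethoxymethyl member; the gap is 2.1 kcal/mol, and the lower barrier is the dimethoxymethyl member's. The difluoromethyl member comes to a barrier of 32.4 kcal/mol in a conductor-like polarizable continuum model of toluene, the dimethoxymethyl member to one of 30.5 kcal/mol; between the two lies a gap of 1.9 kcal/mol, the dimethoxymethyl member being the lower. The difluoromethyl member's barrier moves by -0.7 kcal/mol from the gas phase to the conductor-like model of toluene, the dimethoxymethyl member's by -0.5 kcal/mol; with its sign, as the dimethoxymethyl member's barrier less the difluoromethyl member's, the gap reads -2.1 kcal/mol and then -1.9 kcal/mol: a move of 0.2 kcal/mol. Over 189 counted pairs, made of 157 reactions of this class, by size, the median move is 0.5 kcal/mol for a barrier and 0.3 kcal/mol for a gap, and eight gaps of ten move by 0.6 kcal/mol or less; the order that is called in the gas phase, in 73 pairs, stands in the conductor-like model of toluene in 63, is turned round in none and is too close to call in 10; the count takes in this pair too. Turning to a further pair of the class, carry the gap over from the gas phase to the conductor-like model of toluene unchanged and allow 0.6 kcal/mol, which covers eight cases of ten; the barriers themselves move somewhat further: 0.5 kcal/mol in the median against 0.3 kcal/mol, less than twice as far; these numbers leave aside how near the continuum model comes to the truth. With 0.2 kcal/mol, the move of this pair's gap lies within the allowance of 0.6 kcal/mol; and the order stands: the lower barrier is the dimethoxymethyl member's in the gas phase and in the conductor-like model of toluene.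

How often such an estimate holds was counted on some computed cases of the class; for further cases it may hold less often.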